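`Br/[CH:6]=[CH:4]/[O:7][CH2:1][CH:8]=[CH2:3]`

C6-C3 forms and O7-C1 breaks in `Br/[CH:6]=[CH:4]/[O:7][CH2:1][CH:8]=[CH2:3]>>Br[C@@H:6]([CH2:3][CH:8]=[CH2:1])[CH:4]=[O:7]`. The step drawn here, read from left to right, is a Claisen-type [3,3]-sigmatropic rearrangement of an allyl vinyl or allyl aryl ether, sulfide or amine. The reactant is an open chain: C6, carrying bromine and one hydrogen, is double-bonded to C4; C4 carries one hydrogen and the ether oxygen O7; O7 is joined to the methylene carbon C1; C1 is joined to C8, which carries one hydrogen and is double-bonded to the terminal methylene carbon C3. Bromine and O7 stand trans across the C6-C4 double bond. In the same step, C6-C4 drops to a single bond, C8-C3 drops to a single bond, C4-O7 rises to a double bond and C1-C8 rises to a double bond. The product is an aldehyde with a terminal alkene: C4 is the aldehyde carbon, C6 is a stereocentre bearing bromine and hydrogen, and C1 is the new terminal methylene carbon. The two barriers told here count from the reactant at its lowest located minimum; in this class one molecule passes through the saddle point; all at B3LYP-D3(BJ)/def2-SVP in the gas phase, the geometries and harmonic frequencies too. At absolute zero the vibrations still hold energy, the zero-point energy; its change up to the saddle point corrects the electronic barrier. This step has an electronic barrier of 25.7 kcal/mol; with zero-point energy it stands at 24.4 kcal/mol: a correction of -1.3 kcal/mol. In the 2,211 steps counted for this class the median correction is -1.4 kcal/mol, four in five from -1.8 kcal/mol to -0.9 kcal/mol; this step's correction lies inside that range. Taking 1.4 kcal/mol off the electronic barrier of each of these steps gave the one with zero-point energy to within 0.5 kcal/mol in at least four cases in five: the margin to keep. What the median correction gives here, 24.3 kcal/mol, misses the computed 24.4 kcal/mol by 0.1 kcal/mol: inside the margin.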